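`O=[S:7]1(=O)[CH2:5][CH:4]=[CH:8][C:2](c2ccccc2)=[CH:6][CH2:9]1`

On seeing the structures the forecaster thought of S7 leaving with both of its oxygens: `O=[S:7]1(=O)[CH2:5][CH:4]=[CH:8][C:2](c2ccccc2)=[CH:6][CH2:9]1>>O=[S:7]=O.c1ccc(/[C:2](=[CH:8]/[CH:4]=[CH2:5])[CH:6]=[CH2:9])cc1`. As drawn, from left to right, this step is a cheletropic loss of sulfur dioxide from a 2,7-dihydrothiepine 1,1-dioxide to a hexa-1,3,5-triene whose middle double bond is cis along the chain.

What can be read off the drawing before anything is assumed? The reactant is a seven-membered ring. S7 is bonded to the two methylene carbons C5 and C9, and the phenyl group sits on C2. Two bonds break, C5-S7 and C9-S7. C4-C8 and C2-C6 drop to single bonds, whereas C5-C4, C8-C2 and C6-C9 rise to double bonds.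

What has to be known next is how the two breaking bonds differ, since the ring carries its phenyl group on one side only. The forecaster reasoned that the phenyl group on C2 was conjugated with C6, the neighbour of C9. Electron density developing at C9 should enjoy more stabilisation from that phenyl-bearing diene fragment than density at C5 would get from the C4-C8 unit. The forecaster concluded that C9-S7 would stretch further than C5-S7. Both bonds should lengthen clearly on the way to the saddle point.

And the height of the climb? The forecaster argued that the gain of conjugation and the stable departing sulfur dioxide should keep the barrier down. Where on the path should the saddle point lie? The forecaster expected a reaction energy close to thermoneutral or slightly endothermic. From that the forecaster inferred a central transition state.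

Each of these claims can be put to the calculation, and the barrier comes up for testing before the rest. Any figure for it needs a convention: energies are given in electronic energy at ωB97M-V/def2-TZVP//B3LYP-D3(BJ)/def2-SVP in the gas phase, unless something else is named, and a barrier is counted from the minimum at the reactant end of the path. Does the surrounding medium move the barrier? Going from the gas phase to the SMD (solvation model based on density) continuum model of acetonitrile at B3LYP-D3(BJ)/def2-SVP, in electronic energy, raises the barrier, counted from the reactant at its lowest located minimum, by 1.1 kcal/mol. Going from the gas phase to the SMD (solvation model based on density) continuum model of toluene at B3LYP-D3(BJ)/def2-SVP, in electronic energy, moves the barrier, counted from the reactant at its lowest located minimum, by 0.5 kcal/mol, which counts as about the same. And how much hangs on the choice of method? Keeping the structures of the saddle point and of the minima on both sides as B3LYP-D3(BJ)/def2-SVP gave them, the barrier in electronic energy above the minimum at the reactant end of the path in the gas phase is 20.0 kcal/mol at B3LYP-D3(BJ)/def2-SVP, 20.7 kcal/mol at B3LYP/6-31G(d), 33.8 kcal/mol at PBE0-D3(BJ)/def2-TZVP, 35.9 kcal/mol at ωB97X-D/def2-TZVP and 37.3 kcal/mol at ωB97M-V/def2-TZVP. The blind forecast of 29.0 kcal/mol for the barrier in electronic energy above the minimum at the reactant end of the path at ωB97M-V/def2-TZVP//B3LYP-D3(BJ)/def2-SVP in the gas phase lies 8.3 kcal/mol under the calculated value. The other energy worth having is that of the whole step, and for it the calculation has a reaction energy of 24.1 kcal/mol in electronic energy between the minima at the two ends of the path at ωB97M-V/def2-TZVP//B3LYP-D3(BJ)/def2-SVP in the gas phase. At this level, and between these minima, the step is more endothermic than the forecaster expected.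

Now the geometry. What is the starting point for the two bonds to sulfur? The optimised reactant has C5-S7 at 1.85 Å at the reactant end of the path and C9-S7 at 1.85 Å. What has become of each at the saddle point? The structure there has C5-S7 at 2.23 Å at the transition state. The forecast of 2.32 Å for C5-S7 is 0.09 Å longer than the calculated value and counts as a hit. The other bond to sulfur comes with C9-S7 at 2.54 Å. The forecast of 2.48 Å for C9-S7 is 0.06 Å shorter than the calculated value and counts as a hit.

A distance alone leaves open how much bonding remains, so a second measure is needed. Here by bond order is meant the Wiberg bond order in the IAO basis, by charge the IAO charge, at B3LYP-D3(BJ)/def2-SVP. The saddle point has C5-S7 with a bond order of 0.35 at the transition state and C9-S7 with a bond order of 0.19. What about the carbon framework, where the double bonds must shift? The calculation has C5-C4 with a bond order of 1.43, C8-C2 with a bond order of 1.43 and C6-C9 with a bond order of 1.61. The two bonds drawn double in the reactant stand at C4-C8 with a bond order of 1.38 and C2-C6 with a bond order of 1.25. And the departing sulfur? It carries 1.90 e on S7 at the reactant end of the path, and then 1.47 e on S7 at the transition state.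

One question is left: how far along the path does the saddle point stand? Along the path the bonds change in one stage. C5-S7 has covered 56% of the way to its product bond order at the transition state. C9-S7 has covered 75% of the way to its product bond order. C9-S7 is further along than C5-S7 at the transition state. The two breaking bonds have made 65% of their change in bond order on average at the transition state. The blind forecast that the transition state would be central does not hold: the transition state is late.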